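The nitrile oxide `CC[C:3]#[N+:1][O-:4]` has an ethyl group on C3 and its oxygen O4 bonded to N1. The alkyne `C[C:9]#[CH:6]` has a hydrogen on C6 and a methyl group on C9, and its trifluoromethyl counterpart `FC(F)(F)[C:9]#[CH:6]` differs in that group alone. The step is drawn as `CC[C:3]#[N+:1][O-:4].C[C:9]#[CH:6]>>CC[c:3]1[n:1][o:4][c:9](C)[cH:6]1`: C3-C6 and O4-C9 form, and a ring of five atoms closes. The group that varies therefore stands directly on C9, an atom that gains a bond.

What should that change do to the barrier? The forecaster reasoned that the occupied orbital of the dipole would interact mainly with the empty orbital of the alkyne. It reasoned that a trifluoromethyl group would lower that empty orbital and tighten the interaction. A methyl group should raise it and weaken the interaction. The forecaster concluded that the trifluoromethyl member would have the lower barrier, with the methyl alkyne the higher of the two. It also guessed how wide the gap between them would be.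

What follows is electronic energy at ωB97M-V/def2-TZVP on geometries from B3LYP-D3(BJ)/def2-SVP in the gas phase, with each barrier counted from the separated molecules, wherever nothing else is named. Taking the order of the two barriers: the blind forecast that the trifluoromethyl member would have the lower barrier holds: the barrier in electronic energy above the separated molecules at ωB97M-V/def2-TZVP//B3LYP-D3(BJ)/def2-SVP in the gas phase for the trifluoromethyl member, 12.4 kcal/mol, is lower than that for the methyl member, 14.8 kcal/mol. The blind forecast of 3.0 kcal/mol for the gap by which the trifluoromethyl member would lie below the other, both barriers taken in electronic energy above the separated molecules at ωB97M-V/def2-TZVP//B3LYP-D3(BJ)/def2-SVP in the gas phase, came out 0.6 kcal/mol too large, which counts as a hit. In the calculation, the barrier in electronic energy above the separated molecules at ωB97M-V/def2-TZVP//B3LYP-D3(BJ)/def2-SVP in the gas phase of the methyl member lies 2.4 kcal/mol above that of the trifluoromethyl member.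

What does each transition state look like? Charges are IAO charges and bond orders are Wiberg bond orders in the IAO basis, at B3LYP-D3(BJ)/def2-SVP. The transition state is early in both members. The group sits on C9, and the bond to ask about is O4-C9. O4-C9 at the transition state of the trifluoromethyl member, 2.31 Å, is shorter than that bond at the transition state of the methyl member, 2.43 Å. The other new bond is C3-C6, where the optimised structures have C3-C6 at 2.20 Å at the transition state of the methyl member and C3-C6 at 2.23 Å at the transition state of the trifluoromethyl member.

How is charge spread over the three carbons that take part? At C9, the atom that carries the group, the charge on C9 at the transition state of the methyl member, 0.02 e, is more positive than that at the transition state of the trifluoromethyl member, -0.06 e. At C6, the alkyne carbon that carries the hydrogen, the charge on C6 at the transition state of the methyl member, -0.27 e, is more negative than that at the transition state of the trifluoromethyl member, -0.20 e. At C3, on the dipole, the charge on C3 at the transition state of the trifluoromethyl member, 0.04 e, and that at the transition state of the methyl member, 0.04 e, are about the same.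

Where does the step end? For the two ring products, the reaction energy in electronic energy between the separate, relaxed molecules of the two sides at ωB97M-V/def2-TZVP//B3LYP-D3(BJ)/def2-SVP in the gas phase for the methyl member, -84.7 kcal/mol, is higher than that for the trifluoromethyl member, -86.5 kcal/mol.

One reacting atom remains: the oxygen of the dipole, which bonds to C9. At O4, the charge on O4 at the transition state of the methyl member, -0.34 e, is more negative than that at the transition state of the trifluoromethyl member, -0.30 e.

Does the charge on O4 at the transition state go along with the barrier here?

In this pair the lower barrier in electronic energy above the separated molecules at ωB97M-V/def2-TZVP//B3LYP-D3(BJ)/def2-SVP in the gas phase goes with the less negative charge on O4 at the transition state.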